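`C[CH2:3][C:8](=O)O.N[NH:1]N`

The bonds of this step change in a ring of four reacting atoms at the saddle point: C3, C8, N1 and H1. The reaction as drawn is `C[CH2:3][C:8](=O)O.N[NH:1]N>>C[CH3:3].N[N:1](N)[C:8](=O)O`. The class of this step gathers steps that start from two molecules, drawn from a public data set and recomputed at one level, in each of which, as here, a carbon-hydrogen bond forms, a carbon-nitrogen bond forms, a carbon-carbon bond breaks and a hydrogen-nitrogen bond breaks. For the class it counts which bonds change and which of them share an atom, nothing else in the molecules; no member has more than 10 non-hydrogen atoms.

Which two molecules meet? One is propanoic acid, `C[CH2:3][C:8](=O)O`, with its carboxyl carbon C8 bonded to the methylene carbon C3. The other is triazane, `N[NH:1]N`, a chain of three nitrogens with N1 at its centre and the hydrogen H1 on N1. Neither molecule carries a formal charge.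

What does each reacting atom carry beyond the four atoms named? C3 bears a methyl group and two further hydrogens. C8 bears a doubly bonded oxygen and a hydroxyl group. N1 bears two amino groups. H1 is bonded to nothing else.

Which bonds change between these four atoms? Two bonds break, C3-C8 and N1-H1. Two bonds form, C8-N1 and C3-H1. Each bond that breaks shares one atom with each bond that forms.

What is new in the products? One is ethane, `C[CH3:3]`, in which C3 now bears the former H1 in place of C8. The other is `N[N:1](N)[C:8](=O)O`, in which N1 now bears C8 in place of H1, and the carboxyl group stands on the central nitrogen of the chain.

In this class two molecules meet at the saddle point; its barriers here are measured from the separated molecules, at B3LYP-D3(BJ)/def2-SVP, on that level's own geometries and harmonic frequencies, each gas ideal at 1 atm, 298.15 K. From electronic to Gibbs free energy a barrier adds three changes: zero-point energy, thermal enthalpy, and entropy times minus the temperature. In electronic energy the barrier is 63.8 kcal/mol, in free energy 73.3 kcal/mol: this step's correction comes to +9.5 kcal/mol. Taken alone the entropy term amounts to +12.8 kcal/mol; joining two freely moving molecules into one unit at the saddle point trades translation and rotation for vibration. In the 88 steps counted for this class the median correction is +9.7 kcal/mol, four in five from +8.3 kcal/mol to +11.2 kcal/mol; this step's correction lies inside that range. With 9.7 kcal/mol added, the electronic barrier met the barrier in free energy within 1.5 kcal/mol in at least four of five counted steps; the same serves for a further step of the class. Tried on this step: 63.8 kcal/mol and 9.7 kcal/mol add up to 73.5 kcal/mol; the calculation gives 73.3 kcal/mol: 0.2 kcal/mol off, inside the margin.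

How often such an estimate holds was counted on some computed cases of the class; for further cases it may hold less often.

With the geometries unchanged, a better level, ωB97M-V/def2-TZVP, gives this step an electronic barrier of 73.6 kcal/mol.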